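Start at the reactant end of the path, with every bond still as drawn: `COC(=O)c1ccc([C:1]2=[C:3](Cl)[CH2:6][O:9][C:5](=O)[CH2:7]2)cc1>>COC(=O)c1ccc([C:1]([C:3](Cl)=[CH2:6])=[CH2:7])cc1.O=[C:5]=[O:9]`. The step drawn here, read from left to right, is a retro-hetero-Diels-Alder loss of carbon dioxide from a 3,6-dihydro-2-pyranone to a diene.

The reactant, `COC(=O)c1ccc([C:1]2=[C:3](Cl)[CH2:6][O:9][C:5](=O)[CH2:7]2)cc1`, carries one ring of six members, five of them carbon and one oxygen, and this ring is joined to a benzene ring by a single carbon-carbon bond. Going round the six-membered ring from the carbon that holds the benzene ring, the labels read C1, C3, C6, O9, C5, C7, and C7 is bonded back to C1. C1 and C3 share the one carbon-carbon double bond of the ring, and neither carries hydrogen. C1 bears the benzene ring, and the position para to C1 on that ring holds the methyl ester group. C3 bears a chlorine atom. C6 is a methylene carbon bonded to the ring oxygen O9, and C7 is a methylene carbon bonded to C5. C5 is the carbonyl carbon of the cyclic ester: it holds its carbonyl oxygen by a double bond, and O9 and C7 by single bonds.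

On the right-hand side the ring has come apart into two molecules, the diene `[CH2:6]=[C:3](Cl)[C:1](=[CH2:7])c1ccc(C(=O)OC)cc1` and carbon dioxide `O=[C:5]=[O:9]`. Two bonds break, C7-C5 and C6-O9, and these two flank the bond between O9 and C5. No bond forms between atoms that were apart in the reactant. The piece that leaves holds C5, O9 and the carbonyl oxygen: O9-C5 rises to a double bond, and C5 then has two double bonds to oxygen. The four carbons that stay make up the chain C7, C1, C3, C6. Here C7-C1 rises to a double bond, C3-C6 rises to a double bond, and C1-C3 drops to a single bond. C7 and C6 are the methylene ends of the diene, while C1 and C3 are its inner carbons. C1 keeps the benzene ring with its ester group, and C3 keeps its chlorine atom.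

At B3LYP-D3(BJ)/def2-SVP in the gas phase: electronic energies, counted from the minimum at the reactant end of the path; a bond's progress is the share made of its change in Wiberg bond order between the path's two ends. This step's barrier is 39.4 kcal/mol and its reaction energy -2.0 kcal/mol. At the saddle point C7-C5 measures 1.73 Å (bond order 0.65) and C6-O9 measures 2.22 Å (bond order 0.27). At the saddle point the two breaking bonds have come 52% of their way on the mean; its class, 409 steps computed alike, has a median of 53%, with eight of ten from 50% to 56%: this step lies inside that span. Up to a reaction energy of -0.4 kcal/mol, their median, these steps make up the half with the lower reaction energies, with saddle points at a median of 53%; the other half at 54%: within a point of each other: in this class the two halves do not part; this step is of the half with the lower reaction energies. From class to class: of the 87 classes computed alike, the third whose median reaction energies are the most downhill (-107.9 kcal/mol to -31.5 kcal/mol) has its classes' saddle points at a median of 27%, the middle third 39%, the third at the uphill end (-9.5 kcal/mol to +39.7 kcal/mol) 51%; this step's class, at -0.4 kcal/mol, is of the last third; for related steps textbooks know this direction, the more downhill the earlier the saddle point, as the Hammond postulate. In 0 of every 100 steps of this step's class the bond that stands in C7-C5's place is further along at the saddle point than the one in C6-O9's, in 100 the other way round; in 0 the two are level or no call can be made; in this step C6-O9 is the further along. In this step's class the bonds have come within 3 points of the class's median in eight of ten or more of the steps: so much to allow for on a next step of the class.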